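In `C1CC[CH:7]=[N+:5]([O-:2])C1.C/[CH:3]=[CH:6]\C=O>>C[C@H:3]1[C@@H:7]2CCCC[N:5]2[O:2][C@H:6]1C=O`, C7 carries one hydrogen and a double bond to N5, N5 carries a positive formal charge and O2 a negative one, C3 carries a methyl group and C6 a formyl group. The left-hand molecule is a six-membered ring with its nitrogen in the ring. C3 and C6 share a double bond, with the methyl and formyl groups cis. As drawn, from left to right, this step is a 1,3-dipolar cycloaddition of a nitrone to an alkene. C7-C3 and O2-C6 form, C7-N5 drops to a single bond and C3-C6 drops to a single bond. The product holds a five-membered ring fused to the six-membered one. The transition state on this path has the exo shape and the s-cis carbonyl.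

The forecaster reasoned that a cyclic nitrone is a reasonably reactive dipole. A conjugated aldehyde should be a good partner for it. The cis methyl group on C3 should add some pressure against C7 and raise the barrier. Dispersion between the ring and the aldehyde should lower the barrier, and the loss of alkene conjugation should raise it. The reaction energy should profit from trading two pi bonds for two sigma bonds. The loss of the aldehyde's conjugation with the alkene should temper that gain. The forecaster judged a fused bicycle from a cyclic nitrone well favoured.

Here the level is ωB97M-V/def2-TZVP//B3LYP-D3(BJ)/def2-SVP in the gas phase, energies are told in electronic energy and a barrier is measured from the separated molecules, save where something else is named. The calculation gives a 7.9 kcal/mol barrier above the separated molecules, in electronic energy at ωB97M-V/def2-TZVP//B3LYP-D3(BJ)/def2-SVP in the gas phase. The blind forecast of 14.0 kcal/mol for the barrier in electronic energy above the separated molecules at ωB97M-V/def2-TZVP//B3LYP-D3(BJ)/def2-SVP in the gas phase proved 6.1 kcal/mol too high.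

A barrier can start from two zeros. The second zero yields a 16.8 kcal/mol barrier above the complex of the two partners, in electronic energy at ωB97M-V/def2-TZVP//B3LYP-D3(BJ)/def2-SVP in the gas phase. How far apart do the two zeros lie? Counted from the complex of the two partners the barrier in electronic energy at B3LYP-D3(BJ)/def2-SVP in the gas phase is 11.1 kcal/mol higher than counted from the separated molecules. One caution: in a basis of this size each partner borrows the other's basis functions once the two are close, which lowers the complex and the transition state by a few kcal/mol against the separated molecules (basis-set superposition).

The next question is the level of theory, with the geometries kept. One set of structures, the saddle point and the minima on both sides as optimised at B3LYP-D3(BJ)/def2-SVP, gives a barrier in electronic energy above the separated molecules in the gas phase of 2.2 kcal/mol at B3LYP-D3(BJ)/def2-SVP, 2.4 kcal/mol at B3LYP-D3(BJ)/6-31G(d), 4.3 kcal/mol at M06-2X/6-31G(d), 4.0 kcal/mol at ωB97X-D/def2-SVP and 7.9 kcal/mol at ωB97M-V/def2-TZVP. Each shift below is taken against the level of the geometries. Going from B3LYP-D3(BJ)/def2-SVP to B3LYP-D3(BJ)/6-31G(d)//B3LYP-D3(BJ)/def2-SVP, in electronic energy in the gas phase, moves the barrier, counted from the separated molecules, by 0.2 kcal/mol: the two values count as about the same. Next, going from B3LYP-D3(BJ)/def2-SVP to M06-2X/6-31G(d)//B3LYP-D3(BJ)/def2-SVP, in electronic energy in the gas phase, raises the barrier, counted from the separated molecules, by 2.1 kcal/mol. In the same way, going from B3LYP-D3(BJ)/def2-SVP to ωB97X-D/def2-SVP//B3LYP-D3(BJ)/def2-SVP, in electronic energy in the gas phase, raises the barrier, counted from the separated molecules, by 1.8 kcal/mol.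

The continuum media come last. At B3LYP-D3(BJ)/def2-SVP, in electronic energy, a conductor-like polarizable continuum model of acetonitrile in place of the gas phase raises the barrier, counted from the separated molecules, by 2.5 kcal/mol, and at B3LYP-D3(BJ)/def2-SVP, in electronic energy, the SMD (solvation model based on density) continuum model of acetonitrile in place of the gas phase raises the barrier, counted from the separated molecules, by 2.2 kcal/mol. For the second solvent, at B3LYP-D3(BJ)/def2-SVP, in electronic energy, a conductor-like polarizable continuum model of toluene in place of the gas phase raises the barrier, counted from the separated molecules, by 1.4 kcal/mol, and at B3LYP-D3(BJ)/def2-SVP, in electronic energy, the SMD (solvation model based on density) continuum model of toluene in place of the gas phase raises the barrier, counted from the separated molecules, by 2.1 kcal/mol.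

Where the step leads remains. The path ends with a reaction energy of -24.1 kcal/mol between the minima at the two ends of the path, in electronic energy at ωB97M-V/def2-TZVP//B3LYP-D3(BJ)/def2-SVP in the gas phase. The same two minima also give a reaction energy of -15.4 kcal/mol between the minima at the two ends of the path, in electronic energy at B3LYP-D3(BJ)/def2-SVP in the gas phase. The two sides also show a reaction energy of -34.0 kcal/mol between the separate, relaxed molecules of the two sides, in electronic energy at ωB97M-V/def2-TZVP//B3LYP-D3(BJ)/def2-SVP in the gas phase. The blind forecast of -28.0 kcal/mol for the reaction energy in electronic energy between the separate, relaxed molecules of the two sides at ωB97M-V/def2-TZVP//B3LYP-D3(BJ)/def2-SVP in the gas phase proved 6.0 kcal/mol too high.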